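Beside the bond that turns, each drawing has a carbonyl on the carbon end and, on the nitrogen end, a methyl together with an aromatic ring joined through the carbon that lies between that ring's sulfur and nitrogen. Your question was a fair one: which of these amides has the higher barrier? Here they are: molecule A, `c1(ccc([C@H](C(C)C)[C:1]([N:4]([CH3:3])[c:5]2nccs2)=[O:2])cc1)Cl`, and molecule B, `[c:6]1([C:11]([N:10]([CH3:7])[c:8]2[n:9]c3c(s2)cc(O)cc3)=[O:12])ccc(c(c1)O)F`.

Each shows a turn around the bond from carbon to nitrogen in an N-aryl amide. Both sets of numbers come from the same place. The neural network potential OrbMol v2 provided energies and structures. Now compare the drawings atom by atom. In molecule A, C1 carries O2 and N4, and N4 carries the methyl C3 and C5 of a thiazole ring. In molecule B, C11 carries O12 and N10, and N10 carries the methyl C7 and C8 of a benzothiazole, whose benzene ring bears a hydroxyl group. That nitrogen end is the shared pattern, with a benzene ring fused on in molecule B alone. The carbonyl end is where they part. C1 of molecule A holds a saturated carbon, and that carbon holds an isopropyl group and a para-chlorophenyl ring. C11 of molecule B holds C6 directly, an atom of an aromatic ring with a fluorine and a hydroxyl group on it.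

Treat the carbonyl oxygen as your fixed reference, and at each stage ask which nitrogen substituent stands on its side. C5 and C3 of molecule A trade places: C5 is on the side of O2 in the starting form, C3 in the final form. N4-C5 of molecule A turns as well on the way. C1-N4 of molecule A goes from 1.37 Å in the starting form to 1.45 Å at the top of the barrier and to 1.39 Å in the final form. Next come the energies. The zero is the starting minimum, in gas-phase electronic energy. The path of this amide takes a climb of 15.8 kcal/mol to the saddle point for molecule A. One starting conformer of each molecule was followed. Counted from the start, the final form of molecule A is 1.4 kcal/mol higher.

Turn now to the second drawing and follow the same steps. In the starting form C8 of molecule B stands on the side of O12, and in the final form C7 does. Two torsions trace that exchange. The torsion angle O12-C11-N10-C7 of molecule B is about 165° in the starting form, 73° at the top of the barrier and about 10° in the final form, and the torsion angle O12-C11-N10-C8 of molecule B moves from about -10° through -69° at the top of the barrier to about -155°. At the top of the barrier both groups on N10 of molecule B lean toward O12, one on each face of the carbonyl plane. In the starting form C11-N10 of molecule B is 1.38 Å, at the top of the barrier 1.45 Å, in the final form 1.38 Å. The total of the bond angles around N10 of molecule B reads about 350° at the top of the barrier, against 360° in the starting form and 359° in the final form. C11-O12 of molecule B reads 1.20 Å at the top of the barrier, against 1.22 Å in the starting form and 1.21 Å in the final form. Look next at the bonds on either side of the axis. The group joined through C11-C6 of molecule B turns as well, and the group joined through N10-C8 of molecule B turns as well. The twist about N10-C8 (zero when flat) of molecule B goes from about 10° in the starting form to about 10° at the top of the barrier and to about 45° in the final form. The profile of this amide holds a saddle point 10.7 kcal/mol above the start for molecule B and a barrier of 8.6 kcal/mol for the way back of molecule B. Counted from the start, the final form of molecule B is 2.1 kcal/mol higher.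

One line of background on the numbers. OrbMol v2 approximates ωB97M-V with def2-TZVPD. A word on the route as well. Each molecule has a single computed transition state here, and others may exist. Now your question has its answer. From molecule B to molecule A the barrier goes up by 5.1 kcal/mol. Keep both drawings in view as you read that: the carbonyl ends carry different groups, and the nitrogen ends differ by a fused benzene ring. These are different molecules, so a gap in barrier need not come from the axis alone.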